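`COC(=O)[C:5](C(C)=O)=[N+:9]=[N-:8].C/[CH:6]=[CH:1]\[N+](=O)[O-]`

Two bonds have to be made in this step, C5-C6 and N8-C1, while C5-N9 and C6-C1 each drop to a single bond. The reaction as drawn is `COC(=O)[C:5](C(C)=O)=[N+:9]=[N-:8].C/[CH:6]=[CH:1]\[N+](=O)[O-]>>COC(=O)[C@@:5]1(C(C)=O)[N:9]=[N:8][C@H:1]([N+](=O)[O-])[C@@H:6]1C`.

The step drawn here, read from left to right, is a 1,3-dipolar cycloaddition of a diazo compound to an alkene.

Start with the diazo partner, `COC(=O)[C:5](=[N+:9]=[N-:8])C(C)=O`. Its carbon C5 carries a methyl ester group and an acetyl group and is bonded to N9, the middle nitrogen of the chain. N9 has the formal positive charge, and N8, the nitrogen at the far end, has the formal negative charge. The other partner, `C/[CH:6]=[CH:1]\[N+](=O)[O-]`, is an alkene: C6 carries a methyl group and one hydrogen, C1 carries a nitro group and one hydrogen, and C6-C1 is the double bond.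

Now pair up the ends. C5 goes to C6 and N8 goes to C1, so the carbon with the methyl group ends up joined to the carbon with the ester and the acetyl group, and the carbon with the nitro group ends up joined to nitrogen. In the drawn product, `COC(=O)[C@@:5]1(C(C)=O)[N:9]=[N:8][C@H:1]([N+](=O)[O-])[C@@H:6]1C`, the atoms C5, N9, N8, C1 and C6 make a five-membered ring, with a double bond between N9 and N8. C5 has lost its link to the chain as a double bond and holds four single bonds. Nothing leaves: every atom of both partners is still there, and the ring has stereocentres at C5, C6 and C1.

From here we walk the path, from the partners to the ring. In what comes, unless something else is named, barriers are counted from the complex of the two partners and given in electronic energy, in the gas phase, at B3LYP-D3(BJ)/def2-SVP, and by bond order is meant the Wiberg bond order in the IAO basis.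

Keep an eye on the gap between C5 and C6 and the gap between N8 and C1.

4% of the way along the stretch of the path in which the bonds change, the electronic energy at B3LYP-D3(BJ)/def2-SVP in the gas phase lies 13.6 kcal/mol above the complex of the two partners; C5-C6 measures 2.61 Å (bond order 0.07), N8-C1 measures 2.58 Å (0.05).

Where does the transition state lie, and what do the gaps between those atoms look like there?

45% of the way along that stretch, the energy lies at 25.6 kcal/mol; C5-C6 measures 2.13 Å (bond order 0.43), N8-C1 measures 2.17 Å (0.35).

How high is that climb?

The climb comes out as a 25.6 kcal/mol barrier in electronic energy above the complex of the two partners at B3LYP-D3(BJ)/def2-SVP in the gas phase, next to a 27.2 kcal/mol barrier in electronic energy above the complex of the two partners at ωB97M-V/def2-TZVP//B3LYP-D3(BJ)/def2-SVP in the gas phase.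

How far have the two forming bonds changed at that point?

The two forming bonds have made 40% of their change in bond order at the transition state, on average: by that measure (under 40% early, over 60% late) it is central; where it lies on the way, in per cent of the stretch, is another measure.

The path has a single stage.

The path goes on beyond the point at 45% of the stretch of the path in which the bonds change: the energy there is still 32.7 kcal/mol above the minimum at the product end of the path.

The calculation gives a reaction energy of -7.1 kcal/mol in electronic energy between the minima at the two ends of the path at B3LYP-D3(BJ)/def2-SVP in the gas phase. This step's reaction energy is better taken from ωB97M-V/def2-TZVP, which on the same geometries gives -15.9 kcal/mol.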